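Three bonds change as drawn in `C/[C:6]([OH:2])=[C:8](\N)[N:3]=O>>C[C:6]#[C:8]N.O=[N:3][OH:2]`: O2-N3 forms, while C8-N3 and C6-O2 break. The reactant is an alkene that carries a methyl and a hydroxyl group on one carbon and an amino and a nitroso group on the other. The products are an amino-substituted alkyne and nitrous acid. The reacting atoms form a ring of four atoms at the transition state. In the calculation, where the path ends, the product molecules lie side by side in one complex.

Bond by bond, the Wiberg order (IAO basis, at B3LYP-D3(BJ)/def2-SVP) at the reactant end of the path, then at the transition state, then at the product end: O2-N3 0.02, 0.56, 1.08; C8-N3 1.16, 0.43, 0.01; C6-O2 1.13, 0.24, 0.00; C8-C6 1.49, 2.12, 2.67. C6-O2 ties the hydroxyl oxygen to the methyl-bearing alkene carbon, and O2-N3 joins that oxygen to the nitroso nitrogen; at the transition state C6-O2, which breaks, has gone through 78% of its change in bond order, the most among the bonds that form or break, and O2-N3, which forms, through 51%, the least.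

Again reactant end, transition state, product end of the path: the labelled atoms' IAO charges, at B3LYP-D3(BJ)/def2-SVP, in e: N3 0.03, 0.21, 0.25; C8 0.10, 0.05, 0.03; C6 0.24, 0.05, -0.13; O2 -0.41, -0.59, -0.39. O2 is the hydroxyl oxygen, which keeps its hydrogen on both sides of the drawing, and of the three places it is at the transition state that O2 is most negative: by 0.18 e against the reactant end of the path, by 0.20 e against the product end. C6, the carbon next to the methyl group, is an alkene carbon in the reactant and an alkyne carbon in the product; on the way to the transition state C6 and O2 have become more negative by 0.19 e and 0.18 e: the two largest such shifts among the labelled atoms. N3 is the nitrogen of the nitroso group, bonded to the amino-bearing carbon in the reactant and to the hydroxyl oxygen in nitrous acid, and the largest shift toward positive charge among the labelled atoms on the way to the transition state is N3's: 0.18 e.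

Reactant end of the path, transition state, product end: in that order, the sum of the Wiberg orders of the changing bonds that end at one atom: O2 (O2-N3 and C6-O2): 1.15, 0.80, 1.08, the transition state's the lowest of the three; C6 (C6-O2 and C8-C6): 2.62, 2.36, 2.67, the transition state's the lowest of the three; N3 (O2-N3 and C8-N3): 1.18, 0.99, 1.09, the transition state's the lowest of the three. Lowest at the transition state, by 0.10 or more against both ends, in 95, neither lowest nor highest by that much in 5, highest in 0: that is how the sum of the orders of an atom's changing bonds stands in every 100 labelled atoms, in the steps computed for this set as this one was, that have two or more such bonds and are more negative at the transition state than at either end of the path; O2 is among the 95 with the lowest sum at the transition state.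

For the departure of nitrous acid from the alkene through the four-atom ring, the computed path has a barrier in electronic energy above the minimum at the reactant end of the path at ωB97M-V/def2-TZVP//B3LYP-D3(BJ)/def2-SVP in the gas phase that comes to 89.2 kcal/mol.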